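As a synthetic chemist I start with the drawing: `c1ccc(F)c(c1F)Cc1c[c:3]([Cl:4])nc(n1)Nc1ccc(cc1)C#N.c1[c:7]([O-:2])cccc1>>c1c(C#N)ccc(Nc2n[c:3](cc(n2)Cc2c(cccc2F)F)[O:2][c:7]2ccccc2)c1.[Cl-:4]`. C3 is a carbon in a ring with two nitrogens. It carries the chlorine Cl4, and its two ring neighbours are a nitrogen and a carbon bearing hydrogen. Further round that ring, the carbon between the two nitrogens carries an amino group linked to a cyano-substituted phenyl ring, and another carbon carries a methylene linked to a phenyl ring with two fluorines. On the other partner, O2 bears the negative charge and is bonded to C7 of a phenyl ring. What happens here is an attack of an anion on a halogen-bearing aromatic carbon.

Two drawn bonds change: C3-O2 forms and C3-Cl4 breaks. In the products O2 is bonded to both C3 and C7, and Cl4 stands alone as chloride. What do these two bonds look like at the transition state? The transition state has lengths of 1.88 Å for C3-O2 and 1.78 Å for C3-Cl4 in the transition state. Set beside those stand C3-Cl4 measuring 1.74 Å in the path's first minimum and C3-O2 measuring 1.35 Å at the path's end.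

How much bond is there at those distances, and what about C7-O2, the link from O2 into its phenyl ring? A note on the terms: GFN2-xTB provided charges and Wiberg bond orders. The computation yields a bond order of 0.41 for C3-O2 at the saddle, alongside a bond order of 0.91 for C3-Cl4 and a bond order of 1.21 for C7-O2. Which partner hands over electrons? On that score, the phenoxide has given up charge at the saddle point, and the substrate has taken up charge at the transition state.

How high is the climb to this structure? Behind geometries and energies stands OrbMol v2, which is a neural network potential. For the heights, counting starts at the two partners' complex, in gas-phase electronic energy, unless noted. The climb comes out as a barrier of 9.4 kcal/mol. And where does the step finish? The balance of the step is a -24.4 kcal/mol reaction energy from one end of the path to the other, the products lying together as one complex. The path was traced from one initial conformer. The potential approximates ωB97M-V with def2-TZVPD. To match DFT on steps of this kind, the energy of the saddle point was lowered by three tenths of a kcal/mol.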